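`CC(=O)/[CH:9]=[N+:8](/C)[O-:7].c1coc([C:2]#[CH:3])n1>>CC(=O)[C@H:9]1[N:8](C)[O:7][CH:3]=[C:2]1c1ncco1`

`CC(=O)/[CH:9]=[N+:8](/C)[O-:7].CC(C)C[C:2]#[CH:3]>>CC(=O)[C@H:9]1[N:8](C)[O:7][CH:3]=[C:2]1CC(C)C`

Taken from left to right as drawn, each of the two reactions is a 1,3-dipolar cycloaddition of a nitrone to an alkyne.

The single change between the two reactions is one group on C2: the oxazol-2-yl member has an oxazole ring there, joined through the ring carbon between its oxygen and nitrogen, and the isobutyl member has an isobutyl group, joined through its methylene carbon. On the left-hand side of both stand two molecules. One is the nitrone, with an acetyl group and a hydrogen on C9, a double bond C9-N8, a methyl group and a positive formal charge on N8, and a negative formal charge on O7. The other is a terminal alkyne, with a triple bond C2-C3 and a hydrogen on C3. On the right-hand side stands one molecule, with a five-membered ring of C9, N8, O7, C3 and C2. It has two bonds that the left-hand side lacks: C9-C2 forms and O7-C3 forms. C9-N8 drops to a single bond, C2-C3 drops to a double bond, and the formal charges on N8 and O7 are gone. In both members the changed group stands on C2, an atom whose bonds change: on the alkyne carbon on the left, and on the ring carbon on the right, bonded to C9 and C3.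

The four reaction energies are electronic energies, computed for the gas phase; at neither level is a structure relaxed again: reactants and products stand as optimised at B3LYP-D3(BJ)/def2-SVP; lower means further towards the negative; at 1.0 kcal/mol or less apart, two reaction energies are too close to call; either member's reaction energy is a difference between the separate, relaxed molecules of the two sides: right-hand side less left-hand side.

The reaction energies at B3LYP/def2-SVP are -45.5 kcal/mol (the oxazol-2-yl member) and -38.6 kcal/mol (the isobutyl member): a difference of 6.9 kcal/mol, and the oxazol-2-yl member lies lower.

At B3LYP-D3(BJ)/def2-SVP, -53.1 kcal/mol is computed as the reaction energy of the oxazol-2-yl member, -47.3 kcal/mol as that of the isobutyl member; the difference comes to 5.8 kcal/mol, and the lower value belongs to the oxazol-2-yl member.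

Run the isobutyl member's reaction forwards and the oxazol-2-yl member's backwards, on paper: the energy of that exchange is the isobutyl member's reaction energy less the oxazol-2-yl member's.

The oxazol-2-yl member's reaction energy shifts by -7.6 kcal/mol between B3LYP/def2-SVP and B3LYP-D3(BJ)/def2-SVP; the isobutyl member's shifts by -8.7 kcal/mol; that takes the difference from +6.9 kcal/mol to +5.8 kcal/mol: a change of 1.1 kcal/mol.

From 461 reactions of this class 482 pairs were formed and counted: this change of level shifts a reaction energy by 6.6 kcal/mol and the difference within a pair by 0.6 kcal/mol, median sizes; in eight pairs out of ten the difference changes by at most 1.2 kcal/mol; for the 345 pairs that can be ranked at B3LYP/def2-SVP, the ranking at B3LYP-D3(BJ)/def2-SVP is the same in 291, reversed in 1 and too close to call in 53; the pairs counted for the class include this pair.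

If a further pair from the class is to be judged, estimate the difference at B3LYP-D3(BJ)/def2-SVP by the one at B3LYP/def2-SVP; eight times out of ten the two lie within 1.2 kcal/mol; the ranking is kept in 291 of 345 ranked pairs; single reaction energies are shifted at least twice as much, 6.6 kcal/mol against 0.6 kcal/mol in the median; whether either level is right in itself, these counts do not say.

In this pair the difference changes by 1.1 kcal/mol, within the rule's 1.2 kcal/mol; the oxazol-2-yl member stays the lower member, at B3LYP/def2-SVP and at B3LYP-D3(BJ)/def2-SVP.

How often such an estimate holds was counted on some computed cases of the class; for further cases it may hold less often.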